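`C/[CH:1]=[CH:4]/CC#N.CC(C)[C:2](=[O:7])[O:5][OH:3]>>C[C@@H:1]1[C@@H:4](CC#N)[O:3]1.CC(C)[C:2]([OH:7])=[O:5]`

`C/[CH:1]=[CH:4]/C.CC(C)[C:2](=[O:7])[O:5][OH:3]>>C[C@@H:1]1[C@@H:4](C)[O:3]1.CC(C)[C:2]([OH:7])=[O:5]`

The two reactions drawn here belong to one class: read from left to right, each is an epoxidation of an alkene by a peracid (the Prilezhaev reaction).

What stays the same in both: the peracid and everything that happens to it. It has an isopropyl group on C2. C2 also holds the carbonyl oxygen O7 and the peroxy oxygen O5, O5 is bonded to O3, and O3 carries H3. On the alkene side, both members have the double bond C1-C4, with a methyl group on C1.

Bond bookkeeping, same for both members. Three bonds form: C1-O3 and C4-O3 close onto the oxygen that goes over to the alkene, and H3-O7 forms on the acid side. Two break: O3-H3 and O3-O5. C1-C4 drops to a single bond, O5-C2 rises to a double bond, and C2-O7 drops to a single bond.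

The one thing changed is the group on C4: the cyanomethyl member has a methylene carrying a cyano group there, the methyl member a methyl group. Either way, the group sits directly on a reacting atom: C4 is one end of the new bond C4-O3.

Products: the peracid ends up as the carboxylic acid `CC(C)[C:2](=[O:5])[OH:7]`, with the former H3 on O7. Each alkene ends up as an epoxide, a three-membered ring: `C[C@H]1O[C@@H]1CC#N` from the cyanomethyl member, `C[C@H]1O[C@@H]1C` from the methyl member.

The energies in both media rest on the geometries optimised in the gas phase; the two barriers have the same kind of zero: the separated molecules; which barrier is the lower is said only for gaps over 1.0 kcal/mol; every barrier below is an electronic energy at B3LYP-D3(BJ)/def2-SVP.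

In the gas phase the calculation gives 12.4 kcal/mol for the cyanomethyl member and 10.2 kcal/mol for the methyl member, a gap of 2.2 kcal/mol with the methyl member as the lower.

The cyanomethyl member comes to a barrier of 11.3 kcal/mol in a conductor-like polarizable continuum model of toluene, the methyl member to one of 9.0 kcal/mol: the two lie 2.3 kcal/mol apart, and the methyl member has the lower barrier.

With the change of medium the cyanomethyl member's barrier moves by -1.1 kcal/mol and the methyl member's by -1.2 kcal/mol; taken as the methyl member's barrier less the cyanomethyl member's, the gap is -2.2 kcal/mol in the gas phase and -2.3 kcal/mol in the conductor-like model of toluene, a move of 0.1 kcal/mol.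

Over 549 counted pairs, made of 402 reactions of this class, 0.8 kcal/mol is the median size of a barrier's move and 0.3 kcal/mol that of a gap's; eight of ten gaps move by 0.7 kcal/mol or less; the order that is called in the gas phase, in 388 pairs, stands in the conductor-like model of toluene in 357, is turned round in none and is too close to call in 31; this pair is among those counted.

If a further pair of this class is in question, take the gap in the gas phase as the estimate of the gap in the conductor-like model of toluene, usually to within 0.7 kcal/mol; the barriers themselves move at least twice as far: 0.8 kcal/mol in the median against 0.3 kcal/mol; how true the continuum model is lies outside these numbers.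

For this pair the gap's move is 0.1 kcal/mol: within the 0.7 kcal/mol that covers eight cases of ten; the order of the two holds, with the methyl member the lower in the gas phase as in the conductor-like model of toluene.

How often such an estimate holds was counted on some computed cases of the class; for further cases it may hold less often.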